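`N(C(=O)c1nn[nH]n1)(c1c(O)c(C(=O)C)cc(CC)[c:9]1)C[CH:5]=[CH2:3]`

Student: What does the radical at C9 do in this step, `N(C(=O)c1nn[nH]n1)(c1c(O)c(C(=O)C)cc(CC)[c:9]1)C[CH:5]=[CH2:3]>>c1(O)c(C(=O)C)cc(CC)[c:9]2c1N(C[CH:5][CH2:3]2)C(c1n[nH]nn1)=O`?

Tutor: How close must C3 come to C9 at the saddle point, and what does reaching that geometry cost? Begin with the drawing. C9 is a carbon of the benzene ring that carries no hydrogen, and it lies between the carbon bearing the ethyl group and the carbon bearing the nitrogen. That nitrogen holds an allyl group and a carbonyl group attached to the tetrazole ring. The hydroxyl group stands on the next ring carbon, and the acetyl group on the one beyond it. In the allyl group, C5 is the inner alkene carbon and C3 the terminal methylene. Comparing the two drawings, C3-C9 forms as a new bond and C3-C5 turns into a single bond. In the product, the unpaired electron sits on C5. Read left to right, the step is a six-membered ring closure by an aryl radical onto an allyl group.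

How long are these two bonds in each structure? For the alkene bond, the computation finds C3-C5 measuring 1.32 Å at the path's start. Between the reacting atoms, the geometry shows C3-C9 measuring 2.32 Å in the transition state, beside a C3-C5 separation of 1.35 Å at the saddle. The new ring carries C3-C9 at 1.51 Å at the end of the path, beside C3-C5 at 1.49 Å at the end of the path.

Now the energies: gas-phase free energy (298 K and 1 atm, low modes treated after Grimme) is meant, counted from the reactant-side minimum. The coordinates and energies come from the neural network potential OrbMol v2. How high is the climb? This step has a 4.6 kcal/mol barrier. And where does it finish? Its outcome is a reaction energy of -36.8 kcal/mol, between the path's two minima. One starting conformer lies behind the barrier. The potential aims to copy ωB97M-V with def2-TZVPD.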